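Student: How do I follow this step from the structures alone?

Tutor: Let us go slowly, and start with the drawing: `C/[N+:7]([CH2-:4])=[CH:3]/C.c1ccc([C:6]#[CH:2])nc1>>C[N:7]1[CH2:4][C:6](c2ccccn2)=[CH:2][C@H:3]1C`. As drawn, from left to right, this step is a 1,3-dipolar cycloaddition of an azomethine ylide to an alkyne.

Look at what sits on each reacting atom. In the ylide, C3 carries a methyl group and a hydrogen, and a double bond joins it to N7. N7 has the positive formal charge and a methyl group of its own. C4 is a methylene end, bonded to N7, and has the negative formal charge. In the alkyne, C2 is the terminal carbon and bears a hydrogen. C6, at the other end of the triple bond, carries the pyridine ring, attached through the ring carbon next to the ring nitrogen.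

Now compare the two sides of the arrow. Two bonds form, C3-C2 and C4-C6. The labels pair the methyl-bearing end C3 with the hydrogen-bearing carbon C2, and the methylene end C4 with C6, the carbon that carries the pyridine ring. C3-N7 drops to a single bond, and C2-C6 is drawn triple on the left and double on the right. The product as drawn holds a ring of five atoms, one of them a nitrogen. N7 has no formal charge there, and neither has C4.

Two conventions will help you read what comes next. For the energies, unless something else is named, barriers are counted from the complex of the two partners and given in electronic energy, in the gas phase, at B3LYP-D3(BJ)/def2-SVP. For the bonds, the charges are IAO charges and the bond orders are of Wiberg's kind, in the IAO basis.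

Where does the transition state lie? The transition state is reached at 22% of the stretch of the path in which the bonds change. At the transition state the two forming bonds stand, on average, at 18% of their change in bond order; under 40% counts as early and over 60% as late, so it is early; the per cent of the stretch measures something else, the place on the way.

How high is the transition state? The calculation finds a barrier of 3.6 kcal/mol at B3LYP-D3(BJ)/def2-SVP in the gas phase, in electronic energy, above the complex of the two partners, and beside it stands a barrier of 5.3 kcal/mol at ωB97M-V/def2-TZVP//B3LYP-D3(BJ)/def2-SVP in the gas phase, in electronic energy, above the complex of the two partners.

Now take the two pairs of atoms that are to be bonded, C3 with C2 and C4 with C6. 25% into the stretch of the path in which the bonds change, the electronic energy at B3LYP-D3(BJ)/def2-SVP in the gas phase stands at 3.5 kcal/mol above the complex of the two partners; C3-C2 is 2.29 Å long (bond order 0.30), C4-C6 is 2.66 Å long (0.17).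

Do the two new bonds change together or one after the other? Along the path C4-C6 lags behind C3-C2. In figures, C3-C2 reaches half of its change at 39% of the stretch of the path in which the bonds change, and C4-C6 reaches half of its change at 60% of that stretch. Along the path the bonds change in one stage.

Look once more at C3-C2 and C4-C6. 99% into the stretch of the path in which the bonds change, the electronic energy at B3LYP-D3(BJ)/def2-SVP in the gas phase stands at 58.0 kcal/mol below the complex of the two partners; C3-C2 is 1.55 Å long (bond order 0.98), C4-C6 is 1.56 Å long (0.95). From the point at 99% of that stretch the energy has 21.2 kcal/mol yet to fall to the minimum at the product end of the path. Computed, the step has a reaction energy of -79.2 kcal/mol at B3LYP-D3(BJ)/def2-SVP in the gas phase, in electronic energy, between the minima at the two ends of the path.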